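Which bonds have to be made and which broken in `[CH:5]#[N+:4][NH-:6].CC(=O)[C:7]1=[CH:2]C(=O)C=CC1=O>>CC(=O)[C@:7]12C(=O)C=CC(=O)[C@H:2]1[CH:5]=[N:4][NH:6]2`?

Two bonds have to be made, C5-C2 and N6-C7, and no pair of atoms loses its bond outright. The step drawn here, read from left to right, is a 1,3-dipolar cycloaddition of a nitrile imine to an alkene.

Take the partners one at a time. One is the parent nitrile imine: C5 carries one hydrogen and a triple bond to N4, N4 bears the formal positive charge, and N6 carries one hydrogen and the formal negative charge. The other is an acetyl benzoquinone, a six-membered ring with two ring carbonyl groups. Its double bond C2-C7 joins C2, which bears one hydrogen and a ring carbonyl group, to C7, which bears the acetyl group and the other ring carbonyl group.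

The right side holds one bicyclic molecule. C2-C7 drops to a single bond, C5-N4 is drawn there as a double bond, and both formal charges are gone. A five-membered ring of C7, C2, C5, N4 and N6 shares C2-C7 with the six-membered ring. C7 is bonded to the acetyl group, a ring carbonyl carbon, C2 and N6; C2 is bonded to its hydrogen, a ring carbonyl carbon, C7 and C5. Each is drawn as a stereocentre.

Electronic energies in the gas phase are used throughout; by reaction energy is meant the difference between the separate, relaxed molecules of the two sides; only the level of the energy changes: the geometries are those of B3LYP-D3(BJ)/def2-SVP. At M06-2X/def2-TZVP this step's reaction energy is -62.4 kcal/mol; at ωB97M-V/def2-TZVP it is -66.7 kcal/mol, a shift of -4.3 kcal/mol. In this class, with 323 steps counted, the median shift is -3.4 kcal/mol and eight of ten fall between -4.1 kcal/mol and -2.9 kcal/mol; among those counted, this step lies under that span. For a further step in this class, take 3.4 kcal/mol off its reaction energy at M06-2X/def2-TZVP to estimate the one at ωB97M-V/def2-TZVP, with a margin of 0.7 kcal/mol, as far as that span reaches from the median; it is the shift's spread that the margin measures: how near either level comes to the true value is another matter. This step by the rule: -62.4 kcal/mol less 3.4 kcal/mol comes to -65.8 kcal/mol; the calculation at ωB97M-V/def2-TZVP has -66.7 kcal/mol, a gap of 0.9 kcal/mol, outside the margin.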